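`CC[C:8]1=[C:7](C(F)(F)F)[O:3][C:5](=[O:10])[C:4]1=[O:2]>>CC[C:8]([C:7](C(F)(F)F)=[O:3])=[C:4]=[O:2].[C-:5]#[O+:10]`

`CCC(=O)[C:8]1=[C:7](C(F)(F)F)[O:3][C:5](=[O:10])[C:4]1=[O:2]>>CCC(=O)[C:8]([C:7](C(F)(F)F)=[O:3])=[C:4]=[O:2].[C-:5]#[O+:10]`

Read from left to right, both reactions drawn here are of one class: each is a loss of carbon monoxide from a furan-2,3-dione to an alpha-oxoketene.

Both reactions share one ring and one set of bond changes. Each reactant is a five-membered ring of four carbon atoms and one oxygen atom. Around the ring, O3 links C5 to C7, C7 is double-bonded to C8, C8 is joined to C4, and C4 is joined to C5. C4 carries the carbonyl oxygen O2, C5 carries the carbonyl oxygen O10, and C7 carries a trifluoromethyl group. Two bonds break, O3-C5 and C5-C4, and C5 leaves the ring with O10. Among the atoms that remain, O3-C7 rises to a double bond, C4-C8 rises to a double bond, and C8-C7 drops to a single bond; in the fragment that leaves, C5-O10 rises to a triple bond. The one group that is changed stands on C8. In the ethyl member it is an ethyl group, attached through its methylene carbon; in the propanoyl member it is a propanoyl group, attached through its carbonyl carbon, which also bears an ethyl chain. C8 is an end of neither breaking bond; it is bonded directly to C4, an end of C5-C4. Each member gives two products: carbon monoxide, from C5 and O10, and an alpha-oxoketene, in which C8 carries the varied group, the ketene unit of C4 and O2, and the carbonyl carbon C7 with O3 and the trifluoromethyl group.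

No structure is optimised anew in the solvent model: the geometries are the gas-phase ones; the barriers are told in electronic energy, all of them at B3LYP-D3(BJ)/def2-SVP; two barriers that lie 1.0 kcal/mol or less apart count as too close to call; both members' barriers are counted from the reactant at its lowest located minimum. The barriers in the gas phase are 28.4 kcal/mol for the ethyl member and 26.4 kcal/mol for the propanoyl member; the gap is 2.0 kcal/mol, and the lower barrier is the propanoyl member's. In a conductor-like polarizable continuum model of acetonitrile one finds a barrier of 30.7 kcal/mol for the ethyl member and of 27.9 kcal/mol for the propanoyl member: the propanoyl member has the lower one, by 2.8 kcal/mol. From the gas phase to the conductor-like model of acetonitrile the ethyl member's barrier moves by +2.3 kcal/mol and the propanoyl member's by +1.5 kcal/mol; with its sign, as the propanoyl member's barrier less the ethyl member's, the gap reads -2.0 kcal/mol and then -2.8 kcal/mol: a move of 0.8 kcal/mol. Across 345 counted pairs of 238 reactions in this class, by size, the median move is 3.0 kcal/mol for a barrier and 0.4 kcal/mol for a gap, and eight gaps of ten move by 0.9 kcal/mol or less; 196 of the pairs have a gap that is called in the gas phase: in the conductor-like model of acetonitrile the order is kept in 183 of these, turned round in none and too close to call in 13; this pair is among those counted. Where a further pair of the class comes in, the estimate of the gap in the conductor-like model of acetonitrile is the gap in the gas phase, to within 0.9 kcal/mol in eight cases of ten; a barrier by itself moves by 3.0 kcal/mol in the median, at least twice as far as a gap (0.4 kcal/mol); none of these numbers says how accurate the continuum model is. For this pair the gap's move is 0.8 kcal/mol: within the 0.9 kcal/mol of eight in ten; the propanoyl member has the lower barrier in the gas phase and in the conductor-like model of acetonitrile alike: the order holds.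

How often such an estimate holds was counted on some computed cases of the class; for further cases it may hold less often.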